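Question: for the fragmentation `[H]/N=[C:7](C)/[C:2](C)=[C:9](/O)[NH2:8]>>C[C:2]#[C:9]O.[H]/N=[C:7](\C)[NH2:8]`, what would a reader of the structures alone say about the barrier and the transition state, what does the calculation give, and what became of each guess?

The forecaster could see the drawn structures, the bonds that change, and the method and medium for which a number was asked; it saw no energy, no length and no bond order. The reactant is `[H]/N=[C:7](C)/[C:2](C)=[C:9](/O)[NH2:8]`. In it C7 carries the imine nitrogen and a methyl group, C2 carries a methyl group, and C9 carries the hydroxyl group and the amino nitrogen N8. The products are `C[C:2]#[C:9]O` and `[H]/N=[C:7](\C)[NH2:8]`. Between the two pictures C7-N8 forms, C2-C7 breaks and C9-N8 breaks. The reacting atoms C2, C7, N8 and C9 make a ring of four at the saddle point.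

Now the forecast. The forecaster reasoned that a reorganisation of electrons within a ring of four atoms should give a poorly stabilised transition state. It reasoned that the two methyl groups would only look on. The forecaster held that N8 would bind sluggishly to C7, because it mistakenly thought C7 already rich in electrons from the neighbouring imine nitrogen, which in fact draws electrons away from C7. The forecaster argued that the reactant should enjoy conjugation between its amino and hydroxyl end and the imine, and that this would be given up in the products. On all this the forecaster expected a barrier of great height. The forecaster judged that the product side should be costly in energy, so it expected a late transition state. It thought that C2-C7 should be well stretched there, and that C7-N8 should stand a little beyond the length of an ordinary single bond between carbon and nitrogen.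

Next, the geometry from the calculation. The saddle point shows lengths of 1.54 Å for C7-N8 and 1.81 Å for C2-C7 and 2.01 Å for C9-N8 at the transition state. For what comes after the lengths, by bond order is meant the Wiberg bond order in the IAO basis, by charge the IAO charge, at B3LYP-D3(BJ)/def2-SVP on the data set's geometries. The calculation gives C7-N8 with a bond order of 0.84 at the transition state and C2-C7 with a bond order of 0.54. For the two breaking bonds, the bond order of C9-N8 at the transition state, 0.36, is smaller than that of C2-C7, 0.54. The fourth bond of the ring appears as C9-C2 with a bond order of 2.05 at the transition state. On how far each has come: C7-N8 has made 71% of its change in bond order, and C2-C7 has made 47% of its change in bond order. For the remaining one, C9-N8 has made 69% of its change in bond order. Over the set, the three forming and breaking bonds have made 62% of their change in bond order on average. The charges the calculation gives are 0.28 e on C7 and -0.48 e on N8.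

The question of height can now be taken up, and a convention is needed: barriers are counted from the reactant as the data set optimised it on its own; unless something else is named they are given in electronic energy, in the gas phase, at B3LYP-D3/TZVP. The energies are the RGD1 data set's own, at B3LYP-D3/TZVP; the set assigned the saddle point to this reaction with a trained classifier and reports no path followed from it at a DFT level; bond orders and charges are ours, at B3LYP-D3(BJ)/def2-SVP on the data set's geometries. The calculation gives a 93.6 kcal/mol barrier in electronic energy at B3LYP-D3/TZVP in the gas phase (above the reactant as the data set optimised it on its own). For the balance of the two sides it gives a reaction energy of 41.1 kcal/mol in electronic energy at B3LYP-D3/TZVP in the gas phase (between the molecules of the two sides, each as the data set optimised it on its own). For the back reaction it gives a 52.5 kcal/mol reverse barrier in electronic energy at B3LYP-D3/TZVP in the gas phase (above the separate products, each as the data set optimised it on its own).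

The verdicts, guess by guess. On the height: the blind forecast of 62.0 kcal/mol for the barrier in electronic energy at B3LYP-D3/TZVP in the gas phase (above the reactant as the data set optimised it on its own) came out 31.6 kcal/mol too low. On the position of the saddle point: the blind forecast that the transition state would be late holds: the transition state is late. On the forming bond: the blind forecast of 1.70 Å for C7-N8 at the transition state came out 0.16 Å too long. On the breaking carbon-carbon bond: the forecast of 2.15 Å for C2-C7 came out 0.34 Å too long.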